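In `CCO[C:3](C)=[CH2:5]` the carbon C3 carries an ethoxy group and a methyl group, and its neighbour C5 is a bare methylene end. In `[N-:9]=[N+:1]=[O:7]` the chain of three atoms runs N9, N1, O7, with the formal negative charge on N9 and the formal positive charge on N1. The reaction as drawn is `[N-:9]=[N+:1]=[O:7].CCO[C:3](C)=[CH2:5]>>CCO[C@@:3]1(C)[N:9]=[N:1][O:7][CH2:5]1`. As drawn, from left to right, this step is a 1,3-dipolar cycloaddition of nitrous oxide to an alkene.

What must change? Two bonds form, O7-C5 and N9-C3, and a ring of five atoms closes through C3, N9, N1, O7 and C5. C5-C3 drops to a single bond. O7-N1 drops to a single bond too.

What would such a step cost? The forecaster reasoned that the dipole was a very stable small molecule with strongly held multiple bonds. It reasoned that bending the linear chain would cost a lot before new bonding paid anything back. The forecaster expected the ethoxy group to help by raising the alkene's occupied pi orbital and polarising the double bond. It expected a barrier beneath that of a plain alkene.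

And the product? The forecaster reasoned that two new sigma bonds would repay the lost carbon-carbon pi bond and the dipole's cumulated bonding. It judged the ring to be fragile with its weak nitrogen-oxygen linkage. It expected the step to release energy.

One thing has to be fixed before any energy: the setting, unless another is named: electronic energy, ωB97M-V/def2-TZVP//B3LYP-D3(BJ)/def2-SVP, the gas phase, with a barrier measured from the separated molecules. How high is the climb, then? The calculation gives a barrier of 34.4 kcal/mol at ωB97M-V/def2-TZVP//B3LYP-D3(BJ)/def2-SVP in the gas phase, in electronic energy, above the separated molecules. The blind forecast of 30.0 kcal/mol for the barrier in electronic energy above the separated molecules at ωB97M-V/def2-TZVP//B3LYP-D3(BJ)/def2-SVP in the gas phase turned out 4.4 kcal/mol too low.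

Counted from where, though? A second count comes to a barrier of 37.6 kcal/mol at ωB97M-V/def2-TZVP//B3LYP-D3(BJ)/def2-SVP in the gas phase, in electronic energy, above the complex of the two partners. How far apart do the two zeros lie on the level that made the geometries? Counted from the complex of the two partners the barrier in electronic energy at B3LYP-D3(BJ)/def2-SVP in the gas phase is 4.9 kcal/mol higher than counted from the separated molecules. Keep basis-set superposition in mind: with a double-zeta basis, partners that sit close use each other's basis functions, so the complex and the saddle point both come out a few kcal/mol too low relative to the separated molecules.

What do other methods make of the same structures? The barrier in electronic energy above the separated molecules in the gas phase, always with the saddle point and the minima on both sides as optimised at B3LYP-D3(BJ)/def2-SVP, comes to 29.0 kcal/mol at B3LYP-D3(BJ)/def2-SVP, 26.2 kcal/mol at B3LYP-D3(BJ)/6-31G(d), 33.4 kcal/mol at M06-2X/6-311+G(d,p) and 34.4 kcal/mol at ωB97M-V/def2-TZVP. One comparison runs like this: going from B3LYP-D3(BJ)/def2-SVP to B3LYP-D3(BJ)/6-31G(d)//B3LYP-D3(BJ)/def2-SVP, in electronic energy in the gas phase, lowers the barrier, counted from the separated molecules, by 2.8 kcal/mol. Set against the same starting point, going from B3LYP-D3(BJ)/def2-SVP to M06-2X/6-311+G(d,p)//B3LYP-D3(BJ)/def2-SVP, in electronic energy in the gas phase, raises the barrier, counted from the separated molecules, by 4.4 kcal/mol.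

What does a surrounding continuum do to the count? Take one medium and two models: the barrier, counted from the separated molecules, moves by 0.2 kcal/mol on the way from the gas phase into a conductor-like polarizable continuum model of toluene, at B3LYP-D3(BJ)/def2-SVP, in electronic energy: the two values count as about the same; the barrier, counted from the separated molecules, falls by 1.2 kcal/mol on the way from the gas phase into the SMD (solvation model based on density) continuum model of toluene, at B3LYP-D3(BJ)/def2-SVP, in electronic energy. A second medium, again with two models, remains to be asked about: the barrier, counted from the separated molecules, moves by 0.5 kcal/mol on the way from the gas phase into a conductor-like polarizable continuum model of acetonitrile, at B3LYP-D3(BJ)/def2-SVP, in electronic energy: the two values count as about the same; the barrier, counted from the separated molecules, falls by 2.2 kcal/mol on the way from the gas phase into the SMD (solvation model based on density) continuum model of acetonitrile, at B3LYP-D3(BJ)/def2-SVP, in electronic energy.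

Where does the step lead? The two sides differ by a reaction energy of -8.8 kcal/mol at ωB97M-V/def2-TZVP//B3LYP-D3(BJ)/def2-SVP in the gas phase, in electronic energy, between the separate, relaxed molecules of the two sides. The blind forecast of -14.0 kcal/mol for the reaction energy in electronic energy between the separate, relaxed molecules of the two sides at ωB97M-V/def2-TZVP//B3LYP-D3(BJ)/def2-SVP in the gas phase turned out 5.2 kcal/mol too low. The path itself has a reaction energy of -5.6 kcal/mol at ωB97M-V/def2-TZVP//B3LYP-D3(BJ)/def2-SVP in the gas phase, in electronic energy, between the minima at the two ends of the path. The same path also shows a reaction energy of 1.1 kcal/mol at B3LYP-D3(BJ)/def2-SVP in the gas phase, in electronic energy, between the minima at the two ends of the path.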